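`CC[S@:2](=[O:7])[S:5][CH:9](C)C`

Start with what the drawing itself settles. S2 carries an ethyl group and the oxygen O7, and it is bonded to a second sulfur, S5. S5 is bonded in turn to C9, a carbon that bears two methyl groups and the hydrogen H9. The step as drawn is `CC[S@:2](=[O:7])[S:5][CH:9](C)C>>CC[S:2][OH:7].C[C:9](C)=[S:5]`.

As drawn, from left to right, this step is a syn elimination of a thiosulfinate over five centres, giving a thiocarbonyl compound and a sulfenic acid.

What has to change for those structures to become the products? H9-O7 forms, while H9-C9 and S5-S2 break. C9-S5 rises to a double bond, and S2-O7 drops to a single bond. At the saddle point the reacting atoms form a ring of five atoms.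

Before any number for this step is trusted, its origin has to be known. The saddle point and the minima on both sides were optimised at B3LYP-D3(BJ)/def2-SVP, and every other level here is a single point on those geometries. Two questions stay open. How far does the barrier differ from one level to the next? And how high does it stand at each of them? The setting, unless another is named: electronic energy, B3LYP-D3(BJ)/def2-SVP, the gas phase, with a barrier measured from the reactant at its lowest located minimum.

Take the shifts first, one level at a time. What does a move to B3LYP/6-31G(d) do to the barrier? In electronic energy in the gas phase, the change from B3LYP-D3(BJ)/def2-SVP to B3LYP/6-31G(d)//B3LYP-D3(BJ)/def2-SVP raises the barrier, counted from the reactant at its lowest located minimum, by 2.6 kcal/mol. And what of M06-2X/6-31G(d), which keeps that basis set and takes another functional? In electronic energy in the gas phase, the change from B3LYP-D3(BJ)/def2-SVP to M06-2X/6-31G(d)//B3LYP-D3(BJ)/def2-SVP raises the barrier, counted from the reactant at its lowest located minimum, by 4.5 kcal/mol. That leaves PBE0-D3(BJ)/def2-SVP, which keeps the basis set of the geometry's own level. In electronic energy in the gas phase, the change from B3LYP-D3(BJ)/def2-SVP to PBE0-D3(BJ)/def2-SVP//B3LYP-D3(BJ)/def2-SVP moves the barrier, counted from the reactant at its lowest located minimum, by 0.6 kcal/mol: the two values count as about the same.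

A shift alone says nothing of the height itself, so the barriers have to be seen next. How high does the saddle point stand at each of the four levels? On the geometries optimised at B3LYP-D3(BJ)/def2-SVP, the saddle point's and those of the minima on both sides, the barrier in electronic energy above the reactant at its lowest located minimum in the gas phase comes to 17.4 kcal/mol at B3LYP-D3(BJ)/def2-SVP, 20.0 kcal/mol at B3LYP/6-31G(d), 21.9 kcal/mol at M06-2X/6-31G(d) and 18.0 kcal/mol at PBE0-D3(BJ)/def2-SVP.

The other end of the step deserves the same scrutiny. What separates the two sides once the products `CCSO` and `CC(C)=S` stand apart from each other? The calculation arrives at a reaction energy of 12.3 kcal/mol between the separate, relaxed molecules of the two sides, in electronic energy at B3LYP-D3(BJ)/def2-SVP in the gas phase. Next comes a reaction energy of 6.0 kcal/mol between the separate, relaxed molecules of the two sides, in electronic energy at B3LYP/6-31G(d)//B3LYP-D3(BJ)/def2-SVP in the gas phase. Then comes a reaction energy of 9.0 kcal/mol between the separate, relaxed molecules of the two sides, in electronic energy at M06-2X/6-31G(d)//B3LYP-D3(BJ)/def2-SVP in the gas phase. The fourth entry is a reaction energy of 14.9 kcal/mol between the separate, relaxed molecules of the two sides, in electronic energy at PBE0-D3(BJ)/def2-SVP//B3LYP-D3(BJ)/def2-SVP in the gas phase. Outside that comparison, ωB97M-V/def2-TZVP, which benchmarks usually find more accurate, gives this step a barrier of 29.3 kcal/mol and a reaction energy of +16.9 kcal/mol on the same geometries.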